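Notes for later. Start at the reactant end of the path, where nothing has changed yet and two separate molecules lie side by side: `C[C:3]#[N+:1][CH2-:9].CO/[CH:6]=[CH:4]/C=O>>CO[C@@H:6]1[C:3](C)=[N:1][CH2:9][C@H:4]1C=O`. As drawn, from left to right, this step is a 1,3-dipolar cycloaddition of a nitrile ylide to an alkene.

Take the left-hand molecule, `[CH2-:9][N+:1]#[C:3]C`, atom by atom. Its reacting core is a chain of three heavy atoms, C3, N1 and C9, with N1 in the middle. N1 carries the formal positive charge and holds no hydrogen. C9 carries the formal negative charge and is a methylene end with two hydrogens. C3 carries a methyl group and the drawn triple bond of the molecule.

The partner, `CO/[CH:6]=[CH:4]/C=O`, has one carbon-carbon double bond, C6-C4, with one hydrogen on each carbon. C6 bears a methoxy group, attached through its oxygen. C4 bears a formyl group, attached through the aldehyde carbon. The two groups stand trans across the double bond as drawn.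

Now the bookkeeping. Two bonds form. C3-C6 forms: the methyl-bearing end of the ylide joins the methoxy-bearing alkene carbon. C9-C4 forms: the methylene end joins the formyl-bearing alkene carbon. Nothing breaks outright. C6-C4 drops to a single bond. C9-N1 is drawn as a single bond on both sides of the arrow. The triple bond of the ylide comes out as a carbon-nitrogen double bond in the product, and both formal charges are gone.

The product, `CO[C@@H:6]1[C:3](C)=[N:1][CH2:9][C@H:4]1C=O`, is a five-membered ring with one nitrogen in it. Walking round from C3 gives N1, C9, C4, C6 and back to C3. C3 keeps its methyl group. C9 is still a methylene with two hydrogens. C4 holds the formyl group and one hydrogen, C6 the methoxy group and one hydrogen, and each of these two carbons is a stereocentre as drawn. The methoxy-bearing carbon ends up between the methyl-bearing carbon and the formyl-bearing carbon.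

In the transition state the carbonyl of the formyl group lies s-cis to the reacting C6-C4 double bond. At that saddle point, how far have the two new bonds come, and where does this step stand among its own kind?

How far a bond has come means the share that it has made of its change in Wiberg bond order between the path's two ends; energies are electronic, at B3LYP-D3(BJ)/def2-SVP, in the gas phase, counted from the complex of the two partners. 6.2 kcal/mol up to the saddle point, -51.8 kcal/mol from end to end of the path. The saddle point in numbers: C3-C6 2.15 Å (bond order 0.34) and C9-C4 2.85 Å (bond order 0.13). On the mean the two forming bonds have come 24% of their way at the saddle point; the 166 steps of its class computed alike show a median of 23%, eight of ten between 17% and 27%: this step lies inside that span. Cut in two at their median reaction energy, -61.9 kcal/mol, these steps part so: the more downhill half has its saddle points at a median of 22%, the other half at 24%: in this class the bonds have come less far at the saddle points of the more downhill steps; this step is of the less downhill half. Its class beside two others computed alike, in the order of their median reaction energies; each gives that median and the median of how far the bonds have come at the saddle points: this step's own class, 166 steps: -61.9 kcal/mol, 23%; 54 steps of the kind a ring closure of an alpha-diazoimine to a 1,2,3-triazole: -22.4 kcal/mol, 20%; 58 steps of the kind a 1,5-electrocyclisation of a vinyldiazo compound to a 3H-pyrazole: -2.4 kcal/mol, 41%. Eight of ten or more of the steps of this step's class keep within 6 points of its median; allow for as much on a next step of the class; less far the more downhill that next step is. For steps much like this one the more reliable ωB97M-V/def2-TZVP puts the reaction energy about 9 kcal/mol lower than B3LYP-D3(BJ)/def2-SVP does, which would make it about -61 kcal/mol for this step. At ωB97M-V/def2-TZVP the median reaction energy for this step's class would be about -70 kcal/mol in place of -61.9 kcal/mol. At ωB97M-V/def2-TZVP the median reaction energy for the 1,5-electrocyclisation of a vinyldiazo compound to a 3H-pyrazole would be about -9 kcal/mol in place of -2.4 kcal/mol.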